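Student: How high is the barrier of this step, and what does its transition state look like: `C[C:8](=[O:7])[CH:5](C)/[CH:9]=N/N>>C/[C:8]([O:7]/[CH:9]=N\N)=[CH:5]\C`?

Tutor: Let us begin with what the forecaster could see, and what it could not. It could see the two structures and the bonds that change. It could see no number of the calculation, so anything it said about energies or distances had to come from reasoning alone. You and I can start from the same place, reading the drawing atom by atom.

In the reactant, C8 carries a methyl group and a double bond to O7, and it is joined to C5. C5 carries a second methyl group and is joined to C9. C9 has a double bond to a nitrogen, and that nitrogen bears a second nitrogen. In the product, C9 is attached to O7 and has lost its link to C5, while C8 and C5 are joined by a double bond. So C9-O7 forms and C9-C5 breaks. C8-C5 rises to a double bond, and C8-O7 drops to a single bond. The atoms C9, C5, C8 and O7 are the reacting atoms, and at the transition state they form a ring of four atoms.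

Now follow the forecaster's line of thought. The forecaster pictured C9 bridging C5 and O7 across C8 in a four-centre arrangement. The forecaster reasoned that the nitrogen chain on C9 would push electron density into C9 as its bond to C5 loosens. It expected the unit of C5, C8 and O7 to carry the negative charge. That polar character should bring the barrier below that of an unassisted shift. The forecaster thought the four-centre geometry and the poor orbital overlap would still work against the shift. The forecaster reasoned that the product should lie above the reactant because a carbonyl should beat a carbon-carbon double bond plus an ether linkage. A step of that kind should have its transition state shifted toward the product. The forecaster concluded that the transition state would be late. It expected the forming carbon-oxygen bond to be fairly short already and the breaking carbon-carbon bond to be clearly longer than it.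

With that laid out, we can walk through the calculation one item at a time. One convention comes first: unless something else is named, an energy here is an electronic energy at ωB97M-V/def2-TZVP on geometries from B3LYP-D3(BJ)/def2-SVP in the gas phase, and a barrier is counted from the minimum at the reactant end of the path. So how high is the climb? The calculation gives an 88.5 kcal/mol barrier in electronic energy above the minimum at the reactant end of the path at ωB97M-V/def2-TZVP//B3LYP-D3(BJ)/def2-SVP in the gas phase. The blind forecast of 42.0 kcal/mol for the barrier in electronic energy above the minimum at the reactant end of the path at ωB97M-V/def2-TZVP//B3LYP-D3(BJ)/def2-SVP in the gas phase was 46.5 kcal/mol too low. For the step as a whole, the computed result is a reaction energy in electronic energy between the minima at the two ends of the path at ωB97M-V/def2-TZVP//B3LYP-D3(BJ)/def2-SVP in the gas phase that comes to 14.5 kcal/mol.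

Next comes the geometry, taking the bond that breaks. Along the path we meet a C9-C5 distance of 1.51 Å at the reactant end of the path and a C9-C5 distance of 2.42 Å at the transition state. The forecast of 2.15 Å for C9-C5 was 0.27 Å too short.

On the oxygen side, the optimised structures have a C9-O7 distance of 1.37 Å at the product end of the path and a C9-O7 distance of 2.12 Å at the transition state. The forecast of 1.90 Å for C9-O7 was 0.22 Å too short.

Distances are one measure, and electrons give us another. A word on terms: by bond order is meant the Wiberg bond order in the IAO basis, by charge the IAO charge, at B3LYP-D3(BJ)/def2-SVP. The two bonds at the heart of the shift carry a bond order of 0.30 for C9-O7 at the transition state and a bond order of 0.30 for C9-C5. The pair around C8 shows a bond order of 1.39 for C8-C5 and a bond order of 1.37 for C8-O7.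

Look at the charges atom by atom. C9 carries a charge of -0.05 e on C9 at the reactant end of the path and a charge of 0.09 e on C9 at the transition state. For C5 the pair is a charge of -0.15 e on C5 at the reactant end of the path and a charge of -0.22 e on C5 at the transition state. For O7 it is a charge of -0.40 e on O7 at the reactant end of the path and a charge of -0.53 e on O7 at the transition state.

What remains is the sequence of events. The path runs in one stage, and along the path C9-C5 changes before C9-O7. In terms of progress, C9-O7 has made 28% of its change in bond order at the transition state, and C9-C5 has made 71% of its change in bond order. The two forming and breaking bonds have made 50% of their change in bond order on average, with a synchronicity of 0.57 at the transition state. On the position of the saddle point along the path, the blind forecast that the transition state would be late does not hold: the transition state is central.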